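Two bonds have to break in `C[C@@:3]1(c2ncco2)[CH:1]=[CH:6][CH2:2][S:7]1(=O)=O>>C/[C:3](c1ncco1)=[CH:1]/[CH:6]=[CH2:2].O=[S:7]=O`: C3-S7 and C2-S7. C3-C1 rises to a double bond, C6-C2 rises to a double bond, and C1-C6 drops to a single bond. As drawn, from left to right, this step is a cheletropic loss of sulfur dioxide from a 3-sulfolene to a diene. The reactant `C[C@@:3]1(c2ncco2)[CH:1]=[CH:6][CH2:2][S:7]1(=O)=O` is a five-membered ring of four carbon atoms and one sulfur atom, and the sulfur atom bears two oxygen atoms. C3 carries a methyl group and an oxazole ring, and both groups stay on C3 in the diene `C=C/C=C(/C)c1ncco1`. S7 leaves with its two oxygen atoms as `O=S=O`.

How high is the saddle point between these structures? How far does that height move from one kind of energy to the next? From which minimum is it counted, and where does the step lead?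

The level is ωB97M-V/def2-TZVP//B3LYP-D3(BJ)/def2-SVP in the gas phase and the energies are given in electronic energy, unless something else is named; a barrier is counted from the reactant at its lowest located minimum. In the calculation, the step faces a barrier in electronic energy above the reactant at its lowest located minimum at ωB97M-V/def2-TZVP//B3LYP-D3(BJ)/def2-SVP in the gas phase that comes to 32.7 kcal/mol. Vibration enters next, as zero-point energy. The step then faces a barrier in electronic energy with zero-point energy above the reactant at its lowest located minimum at ωB97M-V/def2-TZVP//B3LYP-D3(BJ)/def2-SVP in the gas phase that comes to 30.6 kcal/mol. Seen as a correction, going from electronic energy to electronic energy with zero-point energy at B3LYP-D3(BJ)/def2-SVP in the gas phase lowers the barrier, counted from the reactant at its lowest located minimum, by 2.1 kcal/mol.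

Enthalpy is the next kind of energy. The enthalpy of activation is the enthalpy of the saddle point minus that of the reactant, each built from the electronic energy with zero-point and thermal energy added. For this step, enthalpy brings a barrier in enthalpy above the reactant at its lowest located minimum at ωB97M-V/def2-TZVP//B3LYP-D3(BJ)/def2-SVP in the gas phase that comes to 31.1 kcal/mol. As a correction, going from electronic energy to enthalpy at B3LYP-D3(BJ)/def2-SVP in the gas phase lowers the barrier, counted from the reactant at its lowest located minimum, by 1.6 kcal/mol.

Free energy comes next, beginning with the harmonic treatment of all modes. That treatment yields a barrier in free energy (harmonic, 1 atm) above the reactant at its lowest located minimum at ωB97M-V/def2-TZVP//B3LYP-D3(BJ)/def2-SVP in the gas phase that comes to 29.6 kcal/mol. Going from electronic energy to free energy (harmonic, 1 atm) at B3LYP-D3(BJ)/def2-SVP in the gas phase lowers the barrier, counted from the reactant at its lowest located minimum, by 3.1 kcal/mol. How far does the treatment of the low modes move this figure? The treatment after Grimme gives a barrier in free energy (low modes after Grimme, 1 atm) above the reactant at its lowest located minimum at ωB97M-V/def2-TZVP//B3LYP-D3(BJ)/def2-SVP in the gas phase that comes to 29.8 kcal/mol. Going from electronic energy to free energy (low modes after Grimme, 1 atm) at B3LYP-D3(BJ)/def2-SVP in the gas phase lowers the barrier, counted from the reactant at its lowest located minimum, by 2.9 kcal/mol. The standard state is the last thing to vary in the kind of energy. The harmonic form then comes out as a barrier in free energy (harmonic, 1 M) above the reactant at its lowest located minimum at ωB97M-V/def2-TZVP//B3LYP-D3(BJ)/def2-SVP in the gas phase that comes to 29.6 kcal/mol. The form with the low modes after Grimme comes out as a barrier in free energy (low modes after Grimme, 1 M) above the reactant at its lowest located minimum at ωB97M-V/def2-TZVP//B3LYP-D3(BJ)/def2-SVP in the gas phase that comes to 29.8 kcal/mol.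

The zero of the count is a separate question. Every barrier so far starts from the reactant at its lowest located minimum. The minimum at the reactant end of the path is a starting point of its own. Counted from there, the step faces a barrier in electronic energy above the minimum at the reactant end of the path at ωB97M-V/def2-TZVP//B3LYP-D3(BJ)/def2-SVP in the gas phase that comes to 32.7 kcal/mol.

Where does the step lead? The calculation finds a reaction energy in electronic energy between the minima at the two ends of the path at ωB97M-V/def2-TZVP//B3LYP-D3(BJ)/def2-SVP in the gas phase that comes to 12.4 kcal/mol. The path shows a reaction energy in electronic energy between the minima at the two ends of the path at B3LYP-D3(BJ)/def2-SVP in the gas phase that comes to -1.6 kcal/mol.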